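In the step drawn next, does the migrating hydrogen let go of its old carbon before it takes hold of the new one, or do the two changes run in step? The step as drawn is `COc1ccc(/[C:6](=[CH:9]/[CH-:5][N+:10]#[C:2]C)[CH3:8])cc1>>COc1ccc([C:6](/[CH:9]=[CH:5]\[N:10]=[CH:2]\C)=[CH2:8])cc1`. As drawn, from left to right, this step is a [1,6] shift of hydrogen from a methyl group, cis to the dipole on the far carbon of the vinyl group, to the nitrile carbon of a C-vinyl nitrile ylide, giving a 2-azatriene.

Start with what the drawing settles. In the reactant, C6 carries the methyl carbon C8 and the methoxyphenyl ring, and it is double-bonded to C9. C9 is joined to C5, which bears the formal negative charge, and the neighbouring N10 bears the formal positive charge. C2, triply bonded to N10, carries the other methyl group. One bond forms, H8-C2, and one breaks, H8-C8. The drawing demands more: C8-C6 rises to a double bond, C9-C5 rises to a double bond, C6-C9 drops to a single bond, and C2-N10 drops from a triple to a double bond. The product carries no formal charges.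

What has to be known is where H8 stands at the top of the path. The optimised reactant has H8-C8 measuring 1.10 Å at the reactant end of the path. H8 then stands between the two carbons, with 1.44 Å for H8-C2 and 1.29 Å for H8-C8 at the transition state. The new bond ends with H8-C2 measuring 1.11 Å at the product end of the path.

Two different bonds need a common yardstick. Charges are IAO charges and bond orders are Wiberg bond orders in the IAO basis, at B3LYP-D3(BJ)/def2-SVP. The breaking bond stands at a bond order of 0.55 for H8-C8 at the transition state, and the forming one at a bond order of 0.38 for H8-C2. H8-C2 has covered 41% of the way to its product bond order, and H8-C8 has covered 42% of the way to its product bond order. Does either bond lead? At the transition state, H8-C8 and H8-C2 are about equally far along.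

Where does this structure lie between reactant and product? The two forming and breaking bonds have made 42% of their change in bond order on average at the transition state, and the transition state is central. The carbon frame has a bond order of 1.23 for C8-C6 at the transition state and a bond order of 1.45 for C6-C9.

What charge does the hydrogen carry on its way across? The calculation puts 0.13 e on H8 at the reactant end of the path and 0.13 e on H8 at the transition state. For the receiving carbon, the values are -0.03 e on C2 at the reactant end of the path and 0.04 e on C2 at the transition state.

What motion carries the structure over the top? The saddle point has a single imaginary frequency of 997i cm-1, and of the stretching of the two forming and breaking bonds in the imaginary mode, H8-C2 makes up 54%.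

How high is the climb, and where does it end? What follows is electronic energy at ωB97X-D/def2-TZVP on geometries from B3LYP-D3(BJ)/def2-SVP in the gas phase, with each barrier counted from the minimum at the reactant end of the path, wherever nothing else is named. The calculation gives an 11.5 kcal/mol barrier at ωB97X-D/def2-TZVP//B3LYP-D3(BJ)/def2-SVP in the gas phase, in electronic energy, above the minimum at the reactant end of the path. The path has a single stage. The step ends at a reaction energy of -22.6 kcal/mol at ωB97X-D/def2-TZVP//B3LYP-D3(BJ)/def2-SVP in the gas phase, in electronic energy, between the minima at the two ends of the path.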